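`CC[N:5]=[N+:3]=[N-:6].COB(OC)/[CH:2]=[CH:8]/C`

The ring at the transition state has five atoms: N5, N3, N6, C2 and C8. They come from this reaction: `CC[N:5]=[N+:3]=[N-:6].COB(OC)/[CH:2]=[CH:8]/C>>CC[N:5]1[N:3]=[N:6][C@@H:2](B(OC)OC)[C@@H:8]1C`. The step drawn here, read from left to right, is a 1,3-dipolar cycloaddition of an azide to an alkene. Reading the drawing atom by atom: N5 carries the ethyl group and is the azide end that meets C8, the alkene carbon with the methyl group. N6, the other azide end, meets C2, the alkene carbon that holds the boron with its two methoxy groups. Two bonds form, N5-C8 and N6-C2. C8-C2 drops to a single bond, and N5-N3 drops to a single bond as well. The product ring holds three nitrogens in a row.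

So what is "the barrier" of this step? Which kind of energy goes with the number, and from which zero is it counted? How far apart do the quotable values lie?

Convention for these notes: unless something else is named, an energy here is an electronic energy at ωB97M-V/def2-TZVP on geometries from B3LYP-D3(BJ)/def2-SVP in the gas phase and a barrier is counted from the separated molecules. The reference value in the calculation is a 14.7 kcal/mol barrier above the separated molecules, in electronic energy at ωB97M-V/def2-TZVP//B3LYP-D3(BJ)/def2-SVP in the gas phase.

Now the kinds of energy, one at a time, starting from that bare electronic value. With zero-point energy the saddle point stands at a 16.0 kcal/mol barrier above the separated molecules, in electronic energy with zero-point energy at ωB97M-V/def2-TZVP//B3LYP-D3(BJ)/def2-SVP in the gas phase. Enthalpy gives a 15.3 kcal/mol barrier above the separated molecules, in enthalpy at ωB97M-V/def2-TZVP//B3LYP-D3(BJ)/def2-SVP in the gas phase. Free energy is the next stop, and the harmonic treatment comes to a 29.6 kcal/mol barrier above the separated molecules, in free energy (harmonic, 1 atm) at ωB97M-V/def2-TZVP//B3LYP-D3(BJ)/def2-SVP in the gas phase. With the low modes treated after Grimme, the calculation has a 30.1 kcal/mol barrier above the separated molecules, in free energy (low modes after Grimme, 1 atm) at ωB97M-V/def2-TZVP//B3LYP-D3(BJ)/def2-SVP in the gas phase. The standard state of a free energy for dissolved species is a fixed reference concentration of each species, stated per litre, in place of a fixed gas pressure. On that footing the harmonic treatment comes to a 27.7 kcal/mol barrier above the separated molecules, in free energy (harmonic, 1 M) at ωB97M-V/def2-TZVP//B3LYP-D3(BJ)/def2-SVP in the gas phase. The low-mode treatment comes to a 28.2 kcal/mol barrier above the separated molecules, in free energy (low modes after Grimme, 1 M) at ωB97M-V/def2-TZVP//B3LYP-D3(BJ)/def2-SVP in the gas phase.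

Then the starting point. The second zero gives a 20.2 kcal/mol barrier above the complex of the two partners, in electronic energy at ωB97M-V/def2-TZVP//B3LYP-D3(BJ)/def2-SVP in the gas phase. The free-energy count from that same zero is a 22.3 kcal/mol barrier above the complex of the two partners, in free energy (low modes after Grimme, 1 M) at ωB97M-V/def2-TZVP//B3LYP-D3(BJ)/def2-SVP in the gas phase. Counted from the complex of the two partners the barrier in electronic energy at B3LYP-D3(BJ)/def2-SVP in the gas phase is 7.9 kcal/mol higher than counted from the separated molecules. Keep basis-set superposition in mind: with a double-zeta basis, partners that sit close use each other's basis functions, so the complex and the saddle point both come out a few kcal/mol too low relative to the separated molecules.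

Last, where the step leads. The step has a reaction energy of -24.6 kcal/mol between the minima at the two ends of the path, in electronic energy at ωB97M-V/def2-TZVP//B3LYP-D3(BJ)/def2-SVP in the gas phase. The path also shows a reaction energy of -19.8 kcal/mol between the minima at the two ends of the path, in electronic energy at B3LYP-D3(BJ)/def2-SVP in the gas phase.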